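I start with the groups at the reacting atoms in `C[N+:4](=[CH2:7])[N-:1]C(=O)C(F)(F)F.Clc1cccc([C:3]#[CH:6])c1>>C[N:4]1[CH2:7][C:3](c2cccc(Cl)c2)=[CH:6][N:1]1C(=O)C(F)(F)F`. As drawn, from left to right, this step is a 1,3-dipolar cycloaddition of an azomethine imine to an alkyne. On the azomethine imine side, C7 is a bare methylene end, with two hydrogens and a double bond to N4. N4 carries a methyl group and the formal positive charge, and it is bonded to N1. N1 carries the formal negative charge and a trifluoroacetyl group, a carbonyl whose carbon also carries a trifluoromethyl group. The other molecule is a terminal alkyne: C6 carries one hydrogen, and C3 carries a phenyl ring with a chlorine meta to the alkyne. The product is a single neutral molecule built on a five-membered ring, running N1, N4, C7, C3, C6 and back to N1. Two bonds form. C7-C3 is a new bond that joins the methylene end to the alkyne carbon with the aryl group, and N1-C6 is a new bond that joins the acylated nitrogen to the alkyne carbon with the hydrogen. No bond breaks as drawn. C7-N4 drops to a single bond, and C3-C6, a triple bond in the alkyne, is a double bond in the ring. The two formal charges are gone from the drawing of the product. The geometries come from B3LYP-D3(BJ)/def2-SVP and stay the same at both levels; each reaction energy is taken between the separate, relaxed molecules of the two sides; all energies are electronic energies in the gas phase. From B3LYP/def2-SVP to B3LYP-D3(BJ)/def2-SVP this step's reaction energy goes from -53.8 kcal/mol to -62.0 kcal/mol; the shift is -8.2 kcal/mol. Among the 448 steps counted for this class, the median shift is -8.1 kcal/mol and eight of ten fall between -9.6 kcal/mol and -6.9 kcal/mol; among those counted, this step lies inside that span. With a further step of this class in hand, the reaction energy at B3LYP-D3(BJ)/def2-SVP is estimated as the one at B3LYP/def2-SVP less 8.1 kcal/mol, give or take 1.5 kcal/mol, that span's farthest reach from its median; the margin tells how well the one level can stand in for the other in this class, not how accurate either is. This step by the rule: -53.8 kcal/mol less 8.1 kcal/mol comes to -61.9 kcal/mol, where B3LYP-D3(BJ)/def2-SVP gives -62.0 kcal/mol; the two values lie 0.1 kcal/mol apart, inside the margin; taken over unchanged, the value at B3LYP/def2-SVP would lie 8.2 kcal/mol from the one at B3LYP-D3(BJ)/def2-SVP. With the geometries unchanged, a better level, ωB97M-V/def2-TZVP, gives this step a reaction energy of -58.8 kcal/mol.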